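Which bonds have to be made and broken, named by their atom labels, in `[N-:1]=[N+:6]=[O:3].COC(=O)C[C:7]#[C:5]C>>COC(=O)C[c:7]1[n:1][n:6][o:3][c:5]1C`? As drawn, from left to right, this step is a 1,3-dipolar cycloaddition of nitrous oxide to an alkyne. Two bonds form, O3-C5 and N1-C7. Nitrous oxide is a chain of three atoms: N1 is the terminal nitrogen with the formal negative charge, N6 is the central nitrogen with the formal positive charge, and O3 is the oxygen at the other end. The alkyne is a methyl ester whose chain runs from the carbonyl carbon through a methylene group to C7, which is triply bonded to C5, and C5 carries a methyl group. The product is a neutral ring of five atoms, linked in the sequence C7, N1, N6, O3, C5 and closed by the bond between C5 and C7. Nothing breaks outright: O3-N6, N6-N1 and C5-C7, each drawn as a multiple bond in the reactants, are bonds of this ring, and each of their atoms stays joined to its partner. The level is B3LYP-D3(BJ)/def2-SVP throughout, and the kind of energy is electronic; every structure stays as optimised in the gas phase; a solvent model changes the energy alone; each barrier stands above the separated molecules. From the gas phase to a conductor-like polarizable continuum model of toluene this step's barrier goes from 22.7 kcal/mol to 24.1 kcal/mol: the change of medium shifts the barrier by +1.4 kcal/mol. In the class as counted, 99 steps, the median of the shifts is +1.0 kcal/mol, and +0.8 kcal/mol to +1.3 kcal/mol is the span of eight in ten; this step belongs to those counted and lies above that span. For a further step that belongs to this class, the barrier in the conductor-like model of toluene is estimated as the one in the gas phase plus 1.0 kcal/mol, plus or minus 0.3 kcal/mol, the farthest that the span runs from its median; that margin is on the change of medium alone. Taking this step as the case, 22.7 kcal/mol plus 1.0 kcal/mol is 23.7 kcal/mol, beside 24.1 kcal/mol computed in the conductor-like model of toluene, so that 0.4 kcal/mol lies between the two, outside the margin; the barrier in the gas phase, left as it is, lies 1.4 kcal/mol from the value computed in the conductor-like model of toluene.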